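Study notes on one step, to reread later: `O=C(C(F)(F)F)[C:6]([CH2:8][CH2:7][CH:5]=[CH2:4])=[CH2:1]>>O=C(C(F)(F)F)[C:6](=[CH2:8])[CH2:1][CH2:4][CH:5]=[CH2:7]`.

The forecaster reasoned that the trifluoroacetyl group on C6 would be the decisive point of this step. It reasoned that the group would be conjugated with the C6-C1 double bond on the reactant side and equally with the C8-C6 double bond on the product side.

Now the drawing, read slowly so that I keep the labels straight. C6 carries the trifluoroacetyl group and is double bonded to the methylene end C1. A chain runs from C6 through C8 and C7 to C5, and it ends in the C4-C5 double bond. Stripped of labels, the two sides are one and the same molecule, `C=CCCC(=C)C(=O)C(F)(F)F`. C1 and C4 are the two ends that join, so C4-C1 forms. C7 and C8 are the two that part, so C7-C8 breaks. C5-C7 rises to a double bond and C8-C6 rises to a double bond. C4-C5 drops to a single bond and C6-C1 drops to a single bond.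

The step drawn here, read from left to right, is a Cope rearrangement.

Back to the forecast, which I want written down in full before any number. The forecaster argued that the sameness of the two sides would force a central transition state. It expected no early or late bias to arise from the two ends. The forming and breaking bonds should have nearly the same length at the saddle point. The forecaster pictured a six-membered ring with partial radical density at C6 and C5. It reasoned that a carbonyl next to such a centre would stabilise it. The trifluoromethyl group was thought to make that carbonyl strongly electron-poor. The forecaster concluded that this would pull the transition state toward a tighter geometry, like a cyclohexane-diyl, with shorter partial bonds than in the unsubstituted parent. It expected the barrier to come in somewhat below that of the unsubstituted case as well.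

Now the calculation, beginning with the convention for everything below: energies are given in enthalpy at ωB97X-D/def2-SVP//B3LYP-D3(BJ)/def2-SVP in the gas phase, unless something else is named, and a barrier is counted from the reactant at its lowest located minimum. For the climb from the reactant, the calculation gives a 26.3 kcal/mol barrier in enthalpy above the reactant at its lowest located minimum at ωB97X-D/def2-SVP//B3LYP-D3(BJ)/def2-SVP in the gas phase. The blind forecast of 30.0 kcal/mol for the barrier in enthalpy above the reactant at its lowest located minimum at ωB97X-D/def2-SVP//B3LYP-D3(BJ)/def2-SVP in the gas phase came out 3.7 kcal/mol too high.

Next the saddle point itself, which has a single imaginary frequency of 291i cm-1. The reacting atoms form a ring of six atoms there, in a chair. C4-C1 makes up 31% of the stretching of the two forming and breaking bonds in the imaginary mode, and C7-C8 makes up 69% of the stretching of the two forming and breaking bonds in the imaginary mode.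

Take the new bond. The product holds C4-C1 measuring 1.55 Å at the product end of the path. The optimised saddle point has C4-C1 measuring 1.74 Å at the transition state. The forecast of 1.93 Å for C4-C1 came out 0.19 Å too long.

Now the old bond on the other side of the ring. The reactant holds C7-C8 measuring 1.55 Å at the reactant end of the path. The saddle point has C7-C8 measuring 1.79 Å at the transition state. The forecast of 1.93 Å for C7-C8 came out 0.14 Å too long, which counts as a hit. Side by side, C7-C8 at the transition state, 1.79 Å, is longer than C4-C1, 1.74 Å.

Lengths are one measure, and the bonding is the other. By bond order is meant the Wiberg bond order in the IAO basis, by charge the IAO charge, at B3LYP-D3(BJ)/def2-SVP. The two bonds that form and break show C4-C1 with a bond order of 0.72 at the transition state and C7-C8 with a bond order of 0.66. The pair that ends up double shows C5-C7 with a bond order of 1.33 and C8-C6 with a bond order of 1.24. The pair that ends up single shows C4-C5 with a bond order of 1.27 and C6-C1 with a bond order of 1.21.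

A quick check of the joining and parting carbons: C4 carries a charge of -0.29 e on C4 at the reactant end of the path and a charge of -0.25 e on C4 at the transition state. C8 carries a charge of -0.24 e on C8 at the reactant end of the path and a charge of -0.21 e on C8 at the transition state.

Then the question of how far the bonds have come. C4-C1 stands at 74% of its change in bond order, and C7-C8 stands at 33% of its change in bond order. Along the path the bonds change in one stage, and along the path C7-C8 lags behind C4-C1. On average the two forming and breaking bonds stand at 53% of their change in bond order at the transition state. As for where the saddle point sits between the two ends, the blind forecast that the transition state would be central holds: this is a central transition state.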